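Student: If I look only at the drawn structures of this ring closure, how high a barrier and what kind of transition state can I work out, and how does that compare with the calculation?

Tutor: Let me walk you through how one forecaster went about it, with nothing but the structures at hand. On first seeing them, the forecaster thought of a ring closure in which the terminal nitrogen swings in toward the central carbon of the cumulated unit. The forecaster reasoned that this carbon should be the electrophilic partner and that the methyl-bearing nitrogen should be the nucleophilic one. It reasoned that such a push and pull would ease the closure. The forecaster argued that the methyl group should help the nitrogen end along. Against this, the forecaster thought that a small ring with an exocyclic double bond would be costly to make, and that the cumulated unit would have to bend at its central carbon on the way. The forecaster expected the ring to lie above the open chain in energy. From that it inferred that the transition state should be late, with the new bond expected to be already tight though still longer than in the finished ring. Weighing the helpful polarity against the cost of closing and bending, the forecaster guessed a barrier of middling height.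

Now the structures themselves, so that you can follow the labels. The open chain is `C=[C:5]=[N:7]/[N:9]=[N:6]/C` and the ring is `C=[C:5]1[N:7]=[N:9][N:6]1C`. In the chain, C5 carries a terminal methylene group on one side and N7 on the other. N7 is joined to N9, N9 to N6, and N6 carries the methyl group. The one new bond is N6-C5, which forms and closes the chain into a ring of C5, N7, N9 and N6. As drawn, N7-C5 drops to a single bond, N9-N7 rises to a double bond, and N9-N6 drops to a single bond. The methylene group stays outside the ring, still doubly bonded to C5.

Start with geometry. The optimised saddle point has a single imaginary frequency of 557i cm-1, and there the closing atoms stand at an N6-C5 distance of 1.93 Å at the transition state. On that length, the forecast of 1.80 Å for N6-C5 was 0.13 Å too short, which counts as a hit. For scale, the finished ring has an N6-C5 distance of 1.43 Å at the product end of the path.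

Next, how do the bonds stand at that point? One convention is needed here: the charges are IAO charges and the bond orders are of Wiberg's kind, in the IAO basis, at B3LYP-D3(BJ)/def2-SVP. The four bonds of the closing ring show an N6-C5 bond order of 0.50 at the transition state, an N7-C5 bond order of 1.46 and an N9-N7 bond order of 1.31, and beside them an N9-N6 bond order of 1.55. Regarding the course of the path, along the path the bonds change in one stage. Measured against its whole change, N6-C5 stands at 48% of its change in bond order at the transition state. As to where the saddle point lies along the way, the blind forecast that the transition state would be late does not hold: the transition state is central.

You may also ask what the two closing atoms carry. The calculation finds C5 with a charge of 0.20 e at the reactant end of the path and C5 with a charge of 0.23 e at the transition state. Its partner is N6 with a charge of -0.14 e at the reactant end of the path and N6 with a charge of -0.13 e at the transition state.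

Now the energies, and a word on how they are counted: what follows is electronic energy at ωB97M-V/def2-TZVP on geometries from B3LYP-D3(BJ)/def2-SVP in the gas phase wherever nothing else is named, with each barrier counted from the minimum at the reactant end of the path. Between chain and ring the calculation yields a reaction energy of -1.1 kcal/mol in electronic energy between the minima at the two ends of the path at ωB97M-V/def2-TZVP//B3LYP-D3(BJ)/def2-SVP in the gas phase. For the climb you can check two other functionals on the same geometries. One of them gives a barrier of 27.6 kcal/mol in electronic energy above the minimum at the reactant end of the path at B3LYP-D3(BJ)/def2-SVP in the gas phase. Another gives a barrier of 30.2 kcal/mol in electronic energy above the minimum at the reactant end of the path at M06-2X/def2-TZVP//B3LYP-D3(BJ)/def2-SVP in the gas phase. The reference value for this closure is a barrier of 27.9 kcal/mol in electronic energy above the minimum at the reactant end of the path at ωB97M-V/def2-TZVP//B3LYP-D3(BJ)/def2-SVP in the gas phase. The blind forecast of 26.0 kcal/mol for the barrier in electronic energy above the minimum at the reactant end of the path at ωB97M-V/def2-TZVP//B3LYP-D3(BJ)/def2-SVP in the gas phase was 1.9 kcal/mol too low, which counts as a hit.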